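`CC[N+:9](=[CH2:5])[O-:6].Clc1cccc([C:1]#[N:4])c1`

Which of the two new ring bonds in this reaction closes first, C5-N4 or O6-C1?

That is a good thing to ask, and the drawing is the place to begin: `CC[N+:9](=[CH2:5])[O-:6].Clc1cccc([C:1]#[N:4])c1>>CC[N:9]1[CH2:5][N:4]=[C:1](c2cccc(Cl)c2)[O:6]1`. The step drawn here, read from left to right, is a 1,3-dipolar cycloaddition of a nitrone to a nitrile. Partner A is `[CH2:5]=[N+:9]([O-:6])CC`, which bears C5, O6 and N9, and partner B is `[N:4]#[C:1]c1cccc(Cl)c1`, which bears C1 and N4.

Now read the two sides against each other. On the left, N9 carries an ethyl group and the positive formal charge. It is double-bonded to the methylene carbon C5 and singly bonded to O6, which bears the negative formal charge. In the other molecule, C1 is triply bonded to N4 and carries a benzene ring with a chlorine at the meta position. On the right, all formal charges are gone, and the ring runs N9, C5, N4, C1, O6 and back to N9, five atoms in all. Two bonds form, C5-N4 and O6-C1. C5-N9 drops to a single bond, and N4-C1 is a double bond in the product.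

That leaves several open questions. How far has each new bond come at the transition state? Which partner gives up electrons? What does it cost to bend each partner into shape? And how high is the barrier?

Take the bonds to begin with, where bond orders are Wiberg bond orders in the IAO basis and charges are IAO charges, at B3LYP-D3(BJ)/def2-SVP. The optimised transition state has 2.04 Å for C5-N4 and 1.89 Å for O6-C1 at the transition state. Its bond orders include C5-N4 with a bond order of 0.40 and O6-C1 with a bond order of 0.43. The older bonds of the skeleton appear there as C5-N9 with a bond order of 1.41, N4-C1 with a bond order of 2.36 and N9-O6 with a bond order of 1.12. C5-N4 has covered 39% of the way to its product bond order, and O6-C1 has covered 41% of the way to its product bond order. That answers your question: O6-C1 and C5-N4 are about equally far along at the transition state, and along the path O6-C1 and C5-N4 change together. The path runs in one stage, and this is a central transition state. For comparison, the product end of the path has C5-N4 measuring 1.45 Å at the product end of the path and O6-C1 measuring 1.36 Å.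

Next, the direction of electron flow. Partner A has given up 0.10 e of charge at the transition state, and partner B has taken up 0.10 e of charge at the transition state.

Energies come next, and energies are given in electronic energy at ωB97M-V/def2-TZVP//B3LYP-D3(BJ)/def2-SVP in the gas phase, unless something else is named, and a barrier is counted from the complex of the two partners. What about the price of bending the partners, and the attraction between them? The 18.4 kcal/mol of electronic energy to distort partner A, the 11.7 kcal/mol of electronic energy to distort partner B and the electronic interaction energy of -22.7 kcal/mol between them add up to the barrier of 7.4 kcal/mol in electronic energy above the separated molecules at B3LYP-D3(BJ)/def2-SVP in the gas phase.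

Counted from the complex, the calculation gives a barrier of 18.5 kcal/mol in electronic energy above the complex of the two partners at ωB97M-V/def2-TZVP//B3LYP-D3(BJ)/def2-SVP in the gas phase. The step ends with a reaction energy in electronic energy between the minima at the two ends of the path at ωB97M-V/def2-TZVP//B3LYP-D3(BJ)/def2-SVP in the gas phase that comes to -22.4 kcal/mol.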